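In `O=c1o[cH:4][cH:3][cH:5][c:7]1Cl.CC(=O)[C:1]#[CH:2]>>CC(=O)[C:1]1=[CH:2][C@@H:4]2OC(=O)[C@@:7]1(Cl)[CH:5]=[CH:3]2`, two bonds have to be made, C7-C1 and C4-C2, and none is drawn as broken. The step drawn here, read from left to right, is a Diels-Alder reaction of a 2-pyrone with an alkyne. The ring reactant, `O=c1o[cH:4][cH:3][cH:5][c:7]1Cl`, carries chlorine on C7, and C7 stands next to the ring carbonyl carbon; C4 is the ring carbon bonded to the ring oxygen, and the remaining ring atoms link C4 to C7, with C3 on C4 and C5 on C7. The alkyne, `CC(=O)[C:1]#[CH:2]`, has an acetyl group on C1 and a hydrogen on C2. In the product, `CC(=O)[C:1]1=[CH:2][C@@H:4]2OC(=O)[C@@:7]1(Cl)[CH:5]=[CH:3]2`, C7 holds chlorine, the carbonyl carbon, C5 and C1, while C4 holds the ring oxygen, C3, C2 and a hydrogen. The ring oxygen and the carbonyl carbon now form a bridge between C4 and C7. As drawn, C1-C2 is triple in the alkyne and double in the product, where C5-C3 is double and C7-C5 and C3-C4 are single. The drawings leave open how high the path climbs, where its transition state lies, and in which order the two new bonds change.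

Throughout, the level is B3LYP-D3(BJ)/def2-SVP in the gas phase and the energies are given in electronic energy, unless something else is named; a barrier is counted from the complex of the two partners. Likewise, by bond order is meant the Wiberg bond order in the IAO basis, by charge the IAO charge. Attention goes to C7-C1 and C4-C2. 3% into the stretch of the path in which the bonds change, the electronic energy at B3LYP-D3(BJ)/def2-SVP in the gas phase stands at 10.8 kcal/mol above the complex of the two partners; C7-C1 is 2.81 Å long (bond order 0.04), C4-C2 is 2.46 Å long (0.09). Where does the transition state lie? The transition state lies at 32% of the stretch of the path in which the bonds change. How high does that saddle point stand? The calculation gives a barrier of 20.8 kcal/mol in electronic energy above the complex of the two partners at B3LYP-D3(BJ)/def2-SVP in the gas phase. Beside it stands a barrier of 24.7 kcal/mol in electronic energy above the complex of the two partners at ωB97M-V/def2-TZVP//B3LYP-D3(BJ)/def2-SVP in the gas phase. How long are C7-C1 and C4-C2 at the transition state? 32% into the stretch of the path in which the bonds change, the electronic energy at B3LYP-D3(BJ)/def2-SVP in the gas phase stands at 20.8 kcal/mol above the complex of the two partners; C7-C1 is 2.60 Å long (bond order 0.19), C4-C2 is 1.97 Å long (0.47). Which of the two new bonds has come further at that point? At the transition state, C4-C2 is further along than C7-C1. How far have the bond changes come there overall? Judged by how far the bond changes have come at the transition state, 33% on average (under 40% early, over 60% late), the transition state is early; the per cent of the stretch says where it lies on the way, which is another measure. Do the two bonds change together or one after the other? Along the path C4-C2 changes before C7-C1. At what points of the stretch does each bond reach its midpoint? C4-C2 is half changed at 33% of the stretch of the path in which the bonds change, and C7-C1 is half changed at 62% of that stretch. The path has a single stage. Attention then returns to C7-C1 and C4-C2. 99% into the stretch of the path in which the bonds change, the electronic energy at B3LYP-D3(BJ)/def2-SVP in the gas phase stands at 17.3 kcal/mol below the complex of the two partners; C7-C1 is 1.64 Å long (bond order 0.88), C4-C2 is 1.53 Å long (0.98). The point at 99% of that stretch is not the path's end: its energy stands 10.7 kcal/mol above the minimum at the product end of the path. The step has a reaction energy in electronic energy between the minima at the two ends of the path at B3LYP-D3(BJ)/def2-SVP in the gas phase that comes to -28.0 kcal/mol.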